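What sits on the reacting atoms as drawn? The reaction is `COc1ccc(/[CH:3]=[N+:4](/C)[O-:8])cc1.C1[CH:2]=[CH:9]1>>COc1ccc([C@@H:3]2[N:4](C)[O:8][C@@H:9]3C[C@H:2]23)cc1`.

As drawn, from left to right, this step is a 1,3-dipolar cycloaddition of a nitrone to an alkene.

What does the nitrone bring? In `COc1ccc(/[CH:3]=[N+:4](/C)[O-:8])cc1`, C3 carries one hydrogen and a benzene ring with a methoxy group at the para position, and a double bond joins C3 to N4. N4 bears a methyl group and the oxygen O8, with a formal positive charge on N4 and a formal negative charge on O8.

What does the other molecule bring? `[CH:9]1=[CH:2]C1` is cyclopropene, a three-membered ring. Its double bond joins C2 and C9; each of these carbons bears one hydrogen, and a methylene group bridges them.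

Which bonds change? Two bonds form: C3-C2 joins the nitrone's carbon to the alkene, and O8-C9 joins the nitrone's oxygen to the other alkene carbon. C3-N4 drops to a single bond, and C2-C9 drops to a single bond. At the saddle point the reacting atoms form a ring of five atoms, and the arrangement is exo.

What is new in the product? `COc1ccc([C@H:3]2[C@H:2]3C[C@H:9]3[O:8][N:4]2C)cc1` holds a five-membered ring of C3, N4, O8, C9 and C2, fused to the three-membered ring along C2-C9. C3, C2 and C9 are each bonded to four atoms, and N4 and O8 carry no formal charge.

Measured from the separated molecules, the two barriers share one level, B3LYP-D3(BJ)/def2-SVP, which also gave geometries and harmonic frequencies; each gas counts as ideal, 1 atm, 298.15 K; in this class two molecules meet at the saddle point. A free energy of activation holds more than the electronic barrier: the changes in zero-point energy and thermal enthalpy, and the entropy change times minus the temperature. In electronic energy the barrier is 4.8 kcal/mol, in free energy 18.3 kcal/mol: this step's correction comes to +13.5 kcal/mol. +13.0 kcal/mol is the entropy term by itself: where two molecules moved and turned freely, one unit does so at the saddle point, and the rest has become vibration. Four in five of 318 counted steps of the class show a correction from +13.6 kcal/mol to +15.5 kcal/mol, median +14.6 kcal/mol; this step's correction lies under that range. An estimate for a further step of the class: its electronic barrier and 14.6 kcal/mol on top, give or take 1.0 kcal/mol; at least four counted steps in five bear that out. Here: 4.8 kcal/mol plus 14.6 kcal/mol makes 19.4 kcal/mol, against 18.3 kcal/mol computed: 1.1 kcal/mol apart, outside the margin.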